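I read the drawing first: `C/[N+:1]([O-:6])=[CH:3]/C1CC1.c1coc(C[C:9]#[CH:2])n1>>C[N:1]1[O:6][C:9](Cc2ncco2)=[CH:2][C@@H:3]1C1CC1`. N1 carries a methyl group and O6. C3 carries a cyclopropyl group and one hydrogen. C2 is the alkyne end, with its own hydrogen. C9 is the inner alkyne carbon, and it carries a methylene that leads to an oxazole ring. Two bonds must form: C3-C2 and O6-C9. C3-N1 drops to a single bond, and the C2-C9 triple bond drops to a double bond. So a ring closes, with five atoms: N1, O6, C9, C2 and C3.

The step drawn here, read from left to right, is a 1,3-dipolar cycloaddition of a nitrone to an alkyne.

How hard should this be? The forecaster reasoned that the cyclopropyl group on C3 would have a mild effect. It reasoned that the oxazole ring would stay out of conjugation with the triple bond, so that the alkyne would behave like a simple alkyl alkyne. The forecaster expected an alkyne to cost more in distortion than an alkene. It concluded that the barrier should stand above that of an alkene partner. The forecaster reasoned that two pi bonds would be traded for two sigma bonds. It expected the reaction to release energy, and more of it than an alkene partner would.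

Now I need a convention. Unless something else is named, an energy here is an electronic energy at ωB97M-V/def2-TZVP on geometries from B3LYP-D3(BJ)/def2-SVP in the gas phase and a barrier is counted from the separated molecules. The saddle point stands at a barrier of 11.1 kcal/mol above the separated molecules, in electronic energy at ωB97M-V/def2-TZVP//B3LYP-D3(BJ)/def2-SVP in the gas phase. The blind forecast of 16.0 kcal/mol for the barrier in electronic energy above the separated molecules at ωB97M-V/def2-TZVP//B3LYP-D3(BJ)/def2-SVP in the gas phase lies 4.9 kcal/mol over the calculated value.

Next question: where does the count begin? The partners also form a complex, and that gives me a second zero. From there I get a barrier of 19.4 kcal/mol above the complex of the two partners, in electronic energy at ωB97M-V/def2-TZVP//B3LYP-D3(BJ)/def2-SVP in the gas phase. I take the gap between the two zeros next. Counted from the complex of the two partners the barrier in electronic energy at B3LYP-D3(BJ)/def2-SVP in the gas phase is 11.6 kcal/mol higher than counted from the separated molecules. The depth of the complex is no sharp number here: in a double-zeta basis close partners borrow each other's basis functions, and that lowers both the complex and the transition state by a few kcal/mol against the separated molecules.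

Now I keep the structures and swap the method. One set of structures, the saddle point and the minima on both sides as optimised at B3LYP-D3(BJ)/def2-SVP, gives a barrier in electronic energy above the separated molecules in the gas phase of 5.7 kcal/mol at B3LYP-D3(BJ)/def2-SVP, 13.1 kcal/mol at M06-2X/def2-TZVP, 4.4 kcal/mol at PBE0-D3(BJ)/def2-SVP, 14.2 kcal/mol at ωB97X-D/def2-TZVP and 11.1 kcal/mol at ωB97M-V/def2-TZVP. I set each method against the one that built the geometries. Set against B3LYP-D3(BJ)/def2-SVP, M06-2X/def2-TZVP//B3LYP-D3(BJ)/def2-SVP raises the barrier, counted from the separated molecules, by 7.4 kcal/mol; both barriers are in electronic energy in the gas phase. Set against B3LYP-D3(BJ)/def2-SVP, ωB97X-D/def2-TZVP//B3LYP-D3(BJ)/def2-SVP raises the barrier, counted from the separated molecules, by 8.5 kcal/mol; both barriers are in electronic energy in the gas phase. Then, set against B3LYP-D3(BJ)/def2-SVP, PBE0-D3(BJ)/def2-SVP//B3LYP-D3(BJ)/def2-SVP lowers the barrier, counted from the separated molecules, by 1.3 kcal/mol; both barriers are in electronic energy in the gas phase.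

Last, I ask where the step leads. The path brings a reaction energy that comes to -43.5 kcal/mol between the minima at the two ends of the path, in electronic energy at ωB97M-V/def2-TZVP//B3LYP-D3(BJ)/def2-SVP in the gas phase. The same path shows a reaction energy that comes to -39.1 kcal/mol between the minima at the two ends of the path, in electronic energy at B3LYP-D3(BJ)/def2-SVP in the gas phase. The two sides show a reaction energy that comes to -52.8 kcal/mol between the separate, relaxed molecules of the two sides, in electronic energy at ωB97M-V/def2-TZVP//B3LYP-D3(BJ)/def2-SVP in the gas phase. The blind forecast of -36.0 kcal/mol for the reaction energy in electronic energy between the separate, relaxed molecules of the two sides at ωB97M-V/def2-TZVP//B3LYP-D3(BJ)/def2-SVP in the gas phase lies 16.8 kcal/mol over the calculated value.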